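`CC(=O)[C@H:2]1[CH:9]=[CH:7][CH2:1][O:6][S@@:8]1=O`

Bonds to break: C2-S8 and C1-O6, as the drawn step shows: `CC(=O)[C@H:2]1[CH:9]=[CH:7][CH2:1][O:6][S@@:8]1=O>>CC(=O)/[CH:2]=[CH:9]\[CH:7]=[CH2:1].O=[S:8]=[O:6]`. Bonds to make: none between atoms that start apart. The step drawn here, read from left to right, is a retro-hetero-Diels-Alder loss of sulfur dioxide from a sultine to a diene.

Reading the reactant `CC(=O)[C@H:2]1[CH:9]=[CH:7][CH2:1][O:6][S@@:8]1=O`: the ring holds C2, C9, C7, C1, O6 and S8, six atoms in all. C2 is the ring carbon bearing the acetyl group, and it is bonded to S8. S8 also carries an oxygen outside the ring, and it is bonded to O6. O6 in turn is bonded to the methylene carbon C1. C9 and C7 are the two ring carbons joined by the double bond. Cutting C2-S8 and C1-O6 takes S8, its outer oxygen and O6 out of the ring as sulfur dioxide, `O=[S:8]=[O:6]`, and the four ring carbons C2, C9, C7 and C1 stay behind as a chain, the diene `[CH2:1]=[CH:7]/[CH:9]=[CH:2]\C(C)=O`, with the acetyl group still on C2. Reading the drawn products: C2-C9 rises to a double bond, C7-C1 rises to a double bond, C9-C7 drops to a single bond, and O6-S8 rises to a double bond.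

Things to pin down on the way: the order of the two breaks, the place of the transition state, its height. The transition state in the calculation is endo and s-trans, and its reacting atoms form a ring of six atoms. The s-trans label concerns the carbonyl group on C2, which takes no part in the reaction: its oxygen is on the side of its bond to C2 away from the forming double bond C2-C9.

Conventions for these notes: the level is B3LYP-D3(BJ)/def2-SVP in the gas phase and the energies are given in electronic energy, unless something else is named; a barrier is counted from the minimum at the reactant end of the path. The bond orders are of Wiberg's kind, in the IAO basis.

On the computed path, watch C2-S8 and C1-O6: 24% into the stretch of the path in which the bonds change, the electronic energy at B3LYP-D3(BJ)/def2-SVP in the gas phase stands at 13.3 kcal/mol above the minimum at the reactant end of the path; C2-S8 is 2.18 Å long (bond order 0.58), C1-O6 is 1.55 Å long (0.83). The path runs in one stage.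

Do the two breaking bonds change one after the other, or at once? Along the path C2-S8 and C1-O6 change together. In numbers, C2-S8 reaches half of its change at 43% of the stretch of the path in which the bonds change, and C1-O6 reaches half of its change at 44% of that stretch.

Where does the transition state lie? The transition state comes at 47% of that stretch. The two breaking bonds have made 57% of their change in bond order at the transition state, on average: by that measure (under 40% early, over 60% late) it is central; where it lies on the way, in per cent of the stretch, is another measure.

How high does that saddle point stand? The calculation gives a barrier of 24.5 kcal/mol in electronic energy above the minimum at the reactant end of the path at B3LYP-D3(BJ)/def2-SVP in the gas phase. Beside it stands a barrier of 28.8 kcal/mol in electronic energy above the minimum at the reactant end of the path at ωB97M-V/def2-TZVP//B3LYP-D3(BJ)/def2-SVP in the gas phase.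

Now C2-S8 and C1-O6 once more: 98% into the stretch of the path in which the bonds change, the electronic energy at B3LYP-D3(BJ)/def2-SVP in the gas phase stands at 13.4 kcal/mol above the minimum at the reactant end of the path; C2-S8 is 2.80 Å long (bond order 0.06), C1-O6 is 2.66 Å long (0.04). The point at 98% of that stretch is not the path's end: its energy stands 6.5 kcal/mol above the minimum at the product end of the path. The step carries a 6.9 kcal/mol reaction energy in electronic energy between the minima at the two ends of the path at B3LYP-D3(BJ)/def2-SVP in the gas phase.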